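`[Pd:4]<-1(<-[CH2:1]=[CH:2]1C(=O)OC)(<-[C:5]1N(C(C)C)C=CN1C(C)C)([Br:6])[c:3]1cccc(N2C(=O)N(CC2)Cc2c(C)[nH]cn2)c1`

Palladium Pd4, the bromide Br6, the carbene carbon C5 with its ring, the methyl ester on C2 and the aryl ring with its cyclic urea appear on both sides of the step. `[Pd:4]<-1(<-[CH2:1]=[CH:2]1C(=O)OC)(<-[C:5]1N(C(C)C)C=CN1C(C)C)([Br:6])[c:3]1cccc(N2C(=O)N(CC2)Cc2c(C)[nH]cn2)c1>>[Pd:4]<-12([Br:6])(<-[C:5]3N(C=CN3C(C)C)C(C)C)<-[cH]3[c:3]1([CH2:1][C@H:2]2C(OC)=O)cc(N1C(N(CC1)Cc1nc[nH]c1C)=O)cc3`

The origin of both energies and geometries is OrbMol v2, which is a neural network potential. Arrows in the drawing mark atoms through which ligands lend electrons to the metal, and arrows from neighbouring carbons stand together for one side-on hold. At the start Pd4 bears a diisopropyl imidazolylidene carbene and bromide. The metal also bears the aryl carbon C3 and the alkene of an acrylate ester, whose carbons are C1 and C2. The aryl ring carries the urea ring through one of its nitrogens, and the other urea nitrogen bears a methylene group linked to a methyl-substituted imidazole. This side chain appears unchanged in the end structure.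

In kind, the step is an insertion of an alkene into a bond between palladium and an aryl carbon. As drawn, C3-C1 forms, Pd4-C1 breaks and Pd4-C3 loosens. In the end structure, C1 is a methylene group between the aryl ring and C2, while C2 bears the ester, one hydrogen and a bond to Pd4. At the end the ring that moved is held side-on by Pd4, through C3 and a neighbouring carbon, drawn as two arrows.

The drawing leaves the arrangement around the metal open. Which atoms lie opposite each other on Pd4, and was any rearranged form computed? On Pd4, C3 lies opposite Br6 at the start and C2 opposite C5 at the end, and no rearranged form was examined. How does the alkene lie at the start, and what does the climb leave out? At the start the alkene already lies in the plane of the other ligands, and the cost of turning it from an upright form is not counted.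

How far apart are C3 and C1 at the transition state, and how much of the hold of Pd4 on C3 and C1 remains there? C3-C1 is 2.70 Å at the start, 1.99 Å in the transition structure and 1.52 Å at the end. Pd4-C3 is 2.02 Å at the start and 2.09 Å in the transition state. Pd4-C1 is 2.30 Å at the start, 2.29 Å at the saddle and 2.74 Å at the end. What becomes of the alkene carbons and of the ligands that stay on the metal? C2-C1 passes from 1.36 Å at the start to 1.42 Å in the transition structure and to 1.52 Å at the end. Pd4-C2 goes from 2.12 Å at the transition state to 2.08 Å at the end. At the transition state Pd4-C5 comes to 2.03 Å; it is 1.99 Å at the start and 2.08 Å at the end. At the transition state Pd4-Br6 stands at 2.47 Å; it is 2.54 Å at the start and 2.44 Å at the end.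

OrbMol v2 was fitted to ωB97M-V/def2-TZVPD, and a small network trained at this level on like steps corrected its electronic energies. What does the step cost, and where does it finish? Values are gas-phase electronic energy, counted from the starting form. The path requires a climb of 10.7 kcal/mol to the saddle point. The path was followed from a single initial conformer. The step ends 13.9 kcal/mol below its start, and the profile then requires 24.6 kcal/mol for the reverse step.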